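`C[Si:8](C)(C)[C@@H:5]1[CH:7]=[CH:6][CH:4]=[C:1]1F`

The question: what does exchanging the fluoro group on C1 for an acetyl group do to the shift of the trimethylsilyl group around a cyclopentadiene ring?

In both reactants, the fluoro member `C[Si:8](C)(C)[C@@H:5]1[CH:7]=[CH:6][CH:4]=[C:1]1F` and the acetyl member `CC(=O)[C:1]1=[CH:4][CH:6]=[CH:7][C@H:5]1[Si:8](C)(C)C`, the trimethylsilyl group sits on C5 and the varied group sits on C1, the ring atom bonded to C5. The step in the fluoro member is `C[Si:8](C)(C)[C@@H:5]1[CH:7]=[CH:6][CH:4]=[C:1]1F>>C[Si:8](C)(C)[C@H:7]1[CH:5]=[C:1](F)[CH:4]=[CH:6]1`, and the acetyl member has the same bond changes. Silicon leaves C5 and arrives at C7: Si8-C7 forms and Si8-C5 breaks. Around the ring, C5-C1 and C6-C4 rise to double bonds, while C7-C6 and C4-C1 drop to single bonds. C1 takes no part in either bond to silicon, and the varied group stands next to C5, the atom that silicon leaves.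

The forecaster reasoned that silicon would release electron density into the ring as its bond to C5 loosened. Groups that pull density out of the ring should then lower the barrier. The forecaster expected the acetyl group to absorb that density through its carbonyl. It judged that the inductive pull of the fluoro group and the push of its lone pairs would largely cancel. The forecaster concluded that the acetyl member would have the lower barrier, and it reasoned that C1 would be no main charge-bearing position, which would keep the gap within bounds.

The level is ωB97M-V/def2-TZVP//B3LYP-D3(BJ)/def2-SVP in the gas phase and the energies are given in electronic energy, unless something else is named; a barrier is counted from the reactant at its lowest located minimum. On the direction of the effect, the blind forecast that the acetyl member would have the lower barrier holds: the barrier in electronic energy above the reactant at its lowest located minimum at ωB97M-V/def2-TZVP//B3LYP-D3(BJ)/def2-SVP in the gas phase for the fluoro member, 15.0 kcal/mol, is higher than that for the acetyl member, 12.1 kcal/mol. In the calculation, the barrier in electronic energy above the reactant at its lowest located minimum at ωB97M-V/def2-TZVP//B3LYP-D3(BJ)/def2-SVP in the gas phase of the acetyl member lies 2.9 kcal/mol below that of the fluoro member. The blind forecast of 2.0 kcal/mol for the gap by which the acetyl member would lie below the other, both barriers taken in electronic energy above the reactant at its lowest located minimum at ωB97M-V/def2-TZVP//B3LYP-D3(BJ)/def2-SVP in the gas phase, came out 0.9 kcal/mol too small, which counts as a hit.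

The transition states come next. Bond orders are Wiberg bond orders in the IAO basis and charges are IAO charges, at B3LYP-D3(BJ)/def2-SVP. The varied group stands on C1, bonded to C5. The next bond to ask about is Si8-C5, the one that breaks. In the optimised structures, Si8-C5 at the transition state of the fluoro member, 2.18 Å, is shorter than that bond at the transition state of the acetyl member, 2.24 Å. For the bond that forms and the two atoms it joins, the two members are about the same in the Si8-C7 distance, the charge on Si8 and the charge on C7, all at the transition state.

Each member can be read on its own as well. Si8-C7 at the transition state of the fluoro member, 2.21 Å, and Si8-C5, 2.18 Å, are about the same, and Si8-C5 and Si8-C7 are about equally far along at the transition state of the fluoro member. Si8-C7 at the transition state of the acetyl member, 2.21 Å, and Si8-C5, 2.24 Å, are about the same. Along the path, the transition state is central in both members. For the end of the step, the calculation reports that the reaction energy in electronic energy between the separate, relaxed molecules of the two sides at ωB97M-V/def2-TZVP//B3LYP-D3(BJ)/def2-SVP in the gas phase for the fluoro member, -0.3 kcal/mol, is lower than that for the acetyl member, 2.2 kcal/mol.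

Then comes the atom that silicon leaves. The charge on C5 at the transition state of the acetyl member, -0.20 e, is more positive than that at the transition state of the fluoro member, -0.30 e.

Does the charge on C5 at the transition state go along with the barrier here?

In this pair the lower barrier in electronic energy above the reactant at its lowest located minimum at ωB97M-V/def2-TZVP//B3LYP-D3(BJ)/def2-SVP in the gas phase goes with the less negative charge on C5 at the transition state.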